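A methoxy group and a hydrogen flank the moving bond on the benzene side of each structure here, and a bare ring nitrogen and an aryl-bearing carbon flank it on the heterocycle side. The first structure is `c1cc[c:3]([c:1](-[c:2]2[n:8]nn(-c3nc(C)ccc3)[c:7]2-[c:6]2ccc3nccnc3c2)[cH:5]1)[O:4]C`, compound P, where a methoxybenzene ring is bonded to a triazole ring that also carries a quinoxaline ring system and, on a ring nitrogen, a methylpyridine ring. The second is `[c:13]1(ccccc1OC)-[c:15]1nc2c(cc([N+](=O)[O-])cc2)[n:17][c:14]1-[c:12]1[c:16](ccc[cH:10]1)[O:11]C`, compound Q, where a methoxybenzene ring is bonded to the pyrazine ring of a nitroquinoxaline, and a further methoxybenzene ring sits on the adjacent carbon. The two moving parts differ in the ring that carries the axis, a triazole in compound P and a pyrazine in compound Q, and in the aryl group beside it, a quinoxaline in compound P and a methoxybenzene in compound Q. The step, each time, is a biaryl-type turn through the plane. Each path runs from a first minimum through a transition state to a second minimum. The geometries and energies come from OrbMol v2, a neural network potential.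

In compound P, C1 is a benzene carbon and C2 a triazole carbon lying between N8 and C7. Around C1-C2 of compound P, C5 bears a hydrogen, C3 bears a methoxy group, N8 is bare and C7 bears an aryl ring. Going through the plane brings C3 of compound P past N8 and C5 past C7. The methoxy oxygen on C3 is O4, and the aryl group enters at C7 through the quinoxaline carbon C6. The twist about C1-C2 of compound P reads 1° in the transition structure, against about 60° in the first minimum and about 70° in the second minimum. At the transition state, where C3 of compound P meets N8, O4···N8 is down to 2.65 Å. C7-C6 of compound P turns as well on the way. The zero is the starting form, with gas-phase electronic energy. The passage requires a climb of 4.7 kcal/mol to the saddle point for compound P. One starting conformer of each molecule was followed. End minus start of compound P is 0.4 kcal/mol, too little to call one the lower. The potential approximates ωB97M-V with def2-TZVPD.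

In compound Q, C14 is a pyrazine carbon lying between N17 and C15, and C12 a benzene carbon lying between C10 and C16. Around C14-C12 of compound Q, N17 is bare, C15 bears an aryl ring, C10 bears a hydrogen and C16 bears a methoxy group. At the transition state C15 of compound Q faces C10 and N17 faces C16. The aryl group enters at C15 through the ring carbon C13, H10 sits on C10, and O11 is the methoxy oxygen on C16. At the transition state the twist about C14-C12 of compound Q comes to 9°; it is about 55° in the first minimum and about 60° in the second minimum. Where C15 of compound Q passes C10, C13···H10 closes to 2.19 Å in the transition state. On the edge where N17 of compound Q faces C16, the closest contact at the transition state is N17···O11 at 2.54 Å. Crossing the plane costs a barrier of 14.3 kcal/mol for compound Q, set against a barrier of 12.5 kcal/mol for the way back of compound Q. Counted from the start, the final form of compound Q is 1.8 kcal/mol higher.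

Compound P passes over a barrier 9.6 kcal/mol lower than that of compound Q. The pairing of edges is the same in both passages: methoxy-bearing carbon against bare nitrogen, hydrogen-bearing carbon against aryl-bearing carbon. The molecules differ in more than the groups beside the axis. Away from the axis, compound P carries a methylpyridine ring on the triazole, and compound Q a nitro group on the quinoxaline. Each molecule has one computed saddle point here, and more may exist.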